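`c1coc([C@H:8]([C:9]#[CH:4])[O:5][CH:2]=[CH2:1])n1`

You see an oxazole ring on C8, an alkyne next to it at C9 and C4, and a vinyl group on O5 in this reaction: `c1coc([C@H:8]([C:9]#[CH:4])[O:5][CH:2]=[CH2:1])n1>>c1coc([CH:8]=[C:9]=[CH:4][CH2:1][CH:2]=[O:5])n1`. As drawn, from left to right, this step is a propargyl Claisen-type [3,3]-sigmatropic rearrangement to an allene. What is the reactant? It is an ether: O5 links C8 to the vinyl group, where C2 is double-bonded to the terminal methylene carbon C1. C8 is a stereocentre with one hydrogen and three further partners: O5, the alkyne carbon C9, and the oxazole ring, bonded through the ring carbon between its oxygen and its nitrogen. C9 is triple-bonded to C4, which ends the chain and bears one hydrogen. Read from end to end, the reacting atoms run C1, C2, O5, C8, C9, C4: an open chain of six, with a carbon-carbon double bond at one end and a triple bond at the other. Which bonds change? The two ends meet: the C1-C4 bond forms. O5-C8 breaks. Four bonds of the chain change order: C2-O5 rises to a double bond, C1-C2 drops to a single bond, C8-C9 rises to a double bond, and C9-C4 goes from triple to double. At the saddle point, the six reacting atoms form a ring. And the product, `[O:5]=[CH:2][CH2:1][CH:4]=[C:9]=[CH:8]c1ncco1`? C2 now bears a hydrogen and a double bond to O5, which makes an aldehyde, and the methylene carbon C1 links it to C4. C8, C9 and C4 form the allene, with a hydrogen and the oxazole ring on C8 and a hydrogen on C4. Barriers from the reactant at its lowest located minimum, in electronic energy, in the gas phase, on geometries optimised at B3LYP-D3(BJ)/def2-SVP. At B3LYP-D3(BJ)/def2-SVP this step's barrier is 23.7 kcal/mol, at B3LYP-D3(BJ)/def2-TZVP 22.2 kcal/mol: a move by -1.5 kcal/mol. Over 112 steps of the class, computed alike, that change has a median of -1.1 kcal/mol; its middle eight tenths run from -1.8 kcal/mol to +0.3 kcal/mol: this step lies inside that span. A next step of this class computed alike: its barrier at B3LYP-D3(BJ)/def2-SVP plus the class's median, give or take 1.4 kcal/mol, is what to expect at B3LYP-D3(BJ)/def2-TZVP: it held in eight of ten or more of these steps. For this step too the sum came within the allowance: 22.6 kcal/mol, 0.4 kcal/mol from its barrier at B3LYP-D3(BJ)/def2-TZVP; without the median added the miss is 1.5 kcal/mol; this step is one of the 112 steps counted. With the geometries unchanged, a better level, ωB97M-V/def2-TZVP, gives this step a barrier of 30.9 kcal/mol.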